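In `Fc1ccc([C:4]#[N+:9][S-:7])cc1.CC(C)(C)[C:8]#[CH:6]>>CC(C)(C)[c:8]1[s:7][n:9][c:4](-c2ccc(F)cc2)[cH:6]1`, a para-fluorophenyl group sits on C4, a tert-butyl group sits on C8, and a hydrogen sits on C6. As drawn, from left to right, this step is a 1,3-dipolar cycloaddition of a nitrile sulfide to an alkyne. The nitrile sulfide `Fc1ccc([C:4]#[N+:9][S-:7])cc1` is a neutral molecule written with separated formal charges, plus on N9 and minus on S7, and its reacting ends are C4 and S7. The alkyne `CC(C)(C)[C:8]#[CH:6]` is terminal, with C6 as its open end and C8 as its inner carbon. The product `CC(C)(C)[c:8]1[s:7][n:9][c:4](-c2ccc(F)cc2)[cH:6]1` holds every atom of both reactants in one molecule with a five-membered ring of three carbons, one nitrogen and one sulfur. It carries no formal charge. Two bonds are new on the product side. C4-C6 forms between the carbon bearing the para-fluorophenyl group and the hydrogen-bearing end of the alkyne. S7-C8 forms between the sulfur end of the nitrile sulfide and the carbon bearing the tert-butyl group. No atom parts from a neighbour: C4-N9 and C6-C8, drawn triple on the reactant side, are gone as triple bonds and stand as ring bonds on the product side. The orientation of the ring is fixed by the two new bonds: C6, with its hydrogen, lies between C4 and C8, and the tert-butyl group stands on the ring carbon bonded to sulfur. Both reaction energies are taken between the separate, relaxed molecules of the two sides, the reactant side's energy being taken off the product side's; throughout this class two molecules become one; energies, geometries and harmonic frequencies alike come from B3LYP-D3(BJ)/def2-SVP, gas phase. A correction of +4.3 kcal/mol leads from this step's reaction energy of -81.3 kcal/mol in electronic energy to -77.0 kcal/mol with zero-point energy. Zero-point energy is what vibrations hold even at absolute zero; where two molecules join, part of their translation and rotation turns into new vibrations, which add to the product side's zero-point energy. Over 22,029 computed steps of every class in which two molecules become one (up to 28 non-hydrogen atoms), the median of the corrections is +4.5 kcal/mol and four in five fall between +3.4 kcal/mol and +5.6 kcal/mol; for a step whose class is not counted, that gives: electronic reaction energy plus 4.5 kcal/mol, margin 1.1 kcal/mol. That count is mostly of cycloadditions, though, and a whole class of any kind can lie outside its margin. Counting this class alone, 396 steps give a median correction of +4.1 kcal/mol, four in five between +3.6 kcal/mol and +4.8 kcal/mol; the step told here stands inside that range. The reaction energy with zero-point energy of a further step of this class is estimated by its electronic reaction energy plus 4.1 kcal/mol, the margin being 0.7 kcal/mol (how far that range reaches from its median); what the margin covers is the correction's spread, not the error of a reaction energy. On this step the coarser rule gives -76.8 kcal/mol against -77.0 kcal/mol computed: 0.2 kcal/mol apart, inside the coarser rule's margin of 1.1 kcal/mol. The class's rule, worked likewise: -81.3 kcal/mol plus 4.1 kcal/mol gives -77.2 kcal/mol, 0.2 kcal/mol from the computed -77.0 kcal/mol, inside the class's margin of 0.7 kcal/mol; on this step neither rule is the closer.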